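Reading the step outward from the sulfur, `O=[S:5]1(=O)[CH2:6][CH:9]=[CH:4][C:7](c2ccc(C(F)(F)F)cc2)=[CH:2][CH2:10]1>>O=[S:5]=O.FC(F)(F)c1ccc(/[C:7](=[CH:4]/[CH:9]=[CH2:6])[CH:2]=[CH2:10])cc1` puts two oxygens on S5 and a methylene carbon on either side of it, C6 and C10. As drawn, from left to right, this step is a cheletropic loss of sulfur dioxide from a 2,7-dihydrothiepine 1,1-dioxide to a hexa-1,3,5-triene whose middle double bond is cis along the chain. The reactant ring has seven atoms: S5, C6, C9, C4, C7, C2 and C10. Each methylene carbon stands next to a ring double bond: C6 is joined to C9, which is double-bonded to C4, and C10 is joined to C2, which is double-bonded to C7. A single bond links C4 to C7, and these two double bonds form a conjugated pair inside the ring. C7 carries a benzene ring, and that ring bears a trifluoromethyl group at the position para to C7. C6, C9, C4, C2 and C10 carry only hydrogen beyond their ring bonds. Two bonds break, C6-S5 and C10-S5, and S5 departs with its two oxygens. Along the open carbon chain, C6-C9 rises to a double bond, C9-C4 drops to a single bond, C4-C7 rises to a double bond, C7-C2 drops to a single bond, and C2-C10 rises to a double bond. C6 and C10 are now the two terminal methylene ends of the chain, each with a free end where sulfur was bonded. Geometries from B3LYP-D3(BJ)/def2-SVP; on them electronic energies in the gas phase, barriers from the reactant at its lowest located minimum. 23.0 kcal/mol at B3LYP-D3(BJ)/def2-SVP, 39.7 kcal/mol at ωB97M-V/def2-TZVP: this step's barrier moves by +16.7 kcal/mol between the two. In its class, 109 steps computed alike, the same change comes to +16.9 kcal/mol in the median and to between +16.1 kcal/mol and +17.3 kcal/mol in eight of ten: this step lies inside that span. The barrier at ωB97M-V/def2-TZVP of a next step computed alike is estimated by its barrier at B3LYP-D3(BJ)/def2-SVP with the class's median added, give or take 0.8 kcal/mol: it held in eight of ten or more of these steps. With nothing added this step's barriers at B3LYP-D3(BJ)/def2-SVP and at ωB97M-V/def2-TZVP lie 16.7 kcal/mol apart; adding the median gives 39.9 kcal/mol and leaves 0.2 kcal/mol: within the allowance. This step is itself among the 109 steps counted.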